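How high is the barrier of `CCC[C@:4](C1CC1)([C:9](=[O:6])[O-:1])[N+:8](=[O:5])[O-:2]>>CCC[C:4](C1CC1)=[N+:8]([O-:5])[O-:2].[C:9](=[O:6])=[O:1]`, and what does its transition state look like?

The forecaster reasoned that the electron pair left on C4 would be taken up by the nitro group. The step drawn here, read from left to right, is a loss of carbon dioxide from a nitroacetate anion. Let us go through the structures slowly, since everything in the forecast starts from them. C4 carries four groups: a propyl chain, a cyclopropyl ring, the carboxylate carbon C9 and the nitro nitrogen N8. On the left, C9 holds O6 and O1, and N8 holds O5 and O2. The negative charges are drawn on O1 and O2, and a positive charge is drawn on N8. On the right, C9 stands doubly bonded to both O1 and O6 in neutral carbon dioxide. C9-C4 breaks, C4-N8 rises to a double bond, and N8-O5 drops to a single bond. Both O5 and O2 now carry a negative charge beside N8.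

Now to how the forecaster went on from there. The forecaster reasoned that losing a neutral molecule would relieve repulsion between the carboxylate and the nitro oxygens on the same carbon. It reasoned that flattening the fully substituted C4 to a trigonal carbon should lower the barrier. The forecaster pictured C4-N8 shortening step by step as C9-C4 stretched. The forecaster concluded that the breaking bond would be clearly stretched at the transition state. It judged that a definite barrier would remain, and it assumed that the transition state would be central between reactant and product.

From here we can turn to the calculation, one question at a time. Unless something else is named, barriers are counted from the minimum at the reactant end of the path and given in electronic energy, in a conductor-like polarizable continuum model of water, at ωB97M-V/def2-TZVP//B3LYP-D3(BJ)/ma-def2-SVP (with p functions on hydrogen); the geometries were optimised in that medium too. The path runs in one stage. The two ends of that path are separated by a reaction energy that comes to 9.6 kcal/mol between the minima at the two ends of the path, in electronic energy at ωB97M-V/def2-TZVP//B3LYP-D3(BJ)/ma-def2-SVP (with p functions on hydrogen) in a conductor-like polarizable continuum model of water.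

How high is the climb, then? The barrier in electronic energy above the minimum at the reactant end of the path in a conductor-like polarizable continuum model of water, always with the saddle point and the minima on both sides as optimised at B3LYP-D3(BJ)/ma-def2-SVP (with p functions on hydrogen), comes to 13.2 kcal/mol at B3LYP-D3(BJ)/ma-def2-SVP (with p functions on hydrogen), 16.4 kcal/mol at M06-2X/def2-TZVP, 14.5 kcal/mol at PBE0-D3(BJ)/def2-TZVP, 16.8 kcal/mol at ωB97X-D/def2-TZVP and 18.4 kcal/mol at ωB97M-V/def2-TZVP. The blind forecast of 17.0 kcal/mol for the barrier in electronic energy above the minimum at the reactant end of the path at ωB97M-V/def2-TZVP//B3LYP-D3(BJ)/ma-def2-SVP (with p functions on hydrogen) in a conductor-like polarizable continuum model of water came out 1.4 kcal/mol too low, which counts as a hit.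

The next question is how far the breaking bond has stretched at the top of that climb. The optimised structures start with C9-C4 measuring 1.58 Å at the reactant end of the path and arrive at C9-C4 measuring 2.25 Å at the transition state. The forecast of 2.15 Å for C9-C4 came out 0.10 Å too short, which counts as a hit.

Lengths are one view of the saddle point, and charges and bond orders give us another. One word on terms: by bond order is meant the Wiberg bond order in the IAO basis, by charge the IAO charge, at B3LYP-D3(BJ)/ma-def2-SVP (with p functions on hydrogen). Take the departing carbon, where the calculation has 0.52 e on C9 at the reactant end of the path and 0.61 e on C9 at the transition state. Its old partner shows 0.03 e on C4 at the reactant end of the path and -0.04 e on C4 at the transition state.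

Now look at each bond in turn. The bond that breaks has a bond order of 0.24 for C9-C4, and C9-C4 stands at 72% of its change in bond order. The carbon dioxide unit shows a bond order of 1.78 for O1-C9 and a bond order of 1.77 for C9-O6. Around the nitrogen, the saddle point has a bond order of 1.24 for C4-N8, a bond order of 1.27 for N8-O5 and a bond order of 1.25 for N8-O2. As for where the saddle point stands along the path, the blind forecast that the transition state would be central does not hold: this is a late transition state.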